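`C/[N+:1]([CH2-:3])=[CH:6]\C#N.C[CH:4]=[CH2:8]`

A cyano group sits on C6, a methyl group on its neighbour N1, and a methyl group on C4 in the reaction `C/[N+:1]([CH2-:3])=[CH:6]\C#N.C[CH:4]=[CH2:8]>>C[N:1]1[CH2:3][CH2:8][C@H:4](C)[C@@H:6]1C#N`.

The step drawn here, read from left to right, is a 1,3-dipolar cycloaddition of an azomethine ylide to an alkene.

Which molecules stand on the left? The ylide `[CH2-:3]/[N+:1](C)=[CH:6]/C#N` carries a formal positive charge on N1 and a formal negative charge on C3, its methylene end. Its partner, propene `[CH2:8]=[CH:4]C`, has the double bond C4-C8, with C8 as the methylene end.

Which molecule stands on the right? There is one, `C[C@H]1CCN(C)[C@H]1C#N`: a pyrrolidine, an uncharged saturated ring of five atoms.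

Which bonds are new? Two bonds form: C6-C4 joins the carbon bearing the cyano group to the alkene carbon bearing the methyl group, and C3-C8 joins the two methylene ends.

What is gone? C4-C8 drops to a single bond. The carbon-nitrogen double bond of the ylide is a single bond on the right, and the formal charges are absent there.

What is new at the carbons of the first new bond? C4 and C6 are drawn as stereocentres in the product.

The two reaction energies told here are taken between the separate, relaxed molecules of the two sides, as the product side's energy less the reactant side's; the class is one in which two molecules become one; energies, geometries and harmonic frequencies alike come from B3LYP-D3(BJ)/def2-SVP, gas phase. A correction of +5.4 kcal/mol leads from this step's reaction energy of -56.8 kcal/mol in electronic energy to -51.4 kcal/mol with zero-point energy. The correction is a change in zero-point energy, the energy that every vibration keeps even at absolute zero: one molecule made from two has more vibrations than the two had together. Taking every class together, over 22,029 computed steps in which two molecules become one, none larger than 28 non-hydrogen atoms, the median correction is +4.5 kcal/mol, four in five from +3.4 kcal/mol to +5.6 kcal/mol; for a step whose class is not counted, that gives: electronic reaction energy plus 4.5 kcal/mol, margin 1.1 kcal/mol. That count is mostly of cycloadditions, though, and a whole class of any kind can lie outside its margin. Counting this class alone, 449 steps give a median correction of +5.2 kcal/mol, four in five between +4.6 kcal/mol and +6.3 kcal/mol; the step told here stands inside that range. For a further step of the class: add 5.2 kcal/mol to its electronic reaction energy to obtain the one with zero-point energy; margin 1.1 kcal/mol, as far as that range reaches from the median; both margins are on the correction between the two kinds of energy, neither on the level's own error. Worked on this step, the rule by the count of molecules gives -52.3 kcal/mol; computed: -51.4 kcal/mol; 0.9 kcal/mol apart, inside the count's margin of 1.1 kcal/mol. With the class's median instead, -56.8 kcal/mol plus 5.2 kcal/mol makes -51.6 kcal/mol, 0.2 kcal/mol away from the computed -51.4 kcal/mol, inside the class's margin of 1.1 kcal/mol; on this step the class's rule is the closer of the two.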